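`O=[CH:2]O.C=[C:4]=[O+:6][O-:3]`

The reacting atoms close a ring of five at the transition state: C2, H2, O3, O6 and C4. Two of its edges, C4-O6 and the oxygen-oxygen link from O6 to O3, are already present in `C=[C:4]=[O+:6][O-:3]`. A third edge, C2-H2, belongs to `O=[CH:2]O`, where H2 is the hydrogen on the carbonyl carbon C2. The remaining two edges lie between the two molecules.

What do the drawn structures ask for? In the product `C=[C:4]([O:6][OH:3])[C:2](=O)O` the former H2 stands on the terminal oxygen O3, and the carboxyl carbon C2 is bonded to C4. O3-H2 forms, C2-C4 forms, and C2-H2 breaks. O3 carries the formal negative charge in the reactant and O6 the formal positive one; in the product both are neutral, and C4 keeps its double bond to the methylene end.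

Three questions are open. Where along the path does the transition state lie? How high is it? Does the hydrogen leave C2 while it arrives at O3, or is one of these two events finished when the other begins?

Some conventions are needed to follow the bonds: charges are IAO charges and bond orders are Wiberg bond orders in the IAO basis. For the energies, the level is B3LYP-D3(BJ)/def2-SVP in the gas phase and the energies are given in electronic energy, unless something else is named; a barrier is counted from the complex of the two partners.

Where is the top of the path? In the calculation, the transition state lies at 41% of the stretch of the path in which the bonds change. By the computed bond changes, judged by how far the bond changes have come, the transition state is early.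

What does the five-membered ring look like at that place? The things to watch are how H2 stands between C2 and O3, and the gap that separates C2 from C4. There, 41% into the stretch of the path in which the bonds change, the electronic energy at B3LYP-D3(BJ)/def2-SVP in the gas phase stands at 15.9 kcal/mol above the complex of the two partners; O3-H2 is 1.43 Å long (bond order 0.28), C2-C4 is 2.20 Å long (0.23), C2-H2 is 1.24 Å long (0.60).

How high is the climb? The path's own level yields a 15.9 kcal/mol barrier in electronic energy above the complex of the two partners at B3LYP-D3(BJ)/def2-SVP in the gas phase. An energy evaluated on the same geometry comes out as a 20.8 kcal/mol barrier in electronic energy above the complex of the two partners at ωB97M-V/def2-TZVP//B3LYP-D3(BJ)/def2-SVP in the gas phase.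

Now the hydrogen. H2 has one bond to give up and one to take on, and the question is how these two events are placed along the path. The calculation locates the midpoints: C2-H2 reaches half of its change at 47% of the stretch of the path in which the bonds change, and O3-H2 reaches half of its change at 47% of that stretch. As for their order, along the path O3-H2 and C2-H2 change together.

And the carbon-carbon bond? It has a midpoint of its own: C2-C4 reaches half of its change at 56% of the stretch of the path in which the bonds change.

Is there any pause on the way, a second episode of bond change? The computed answer is that along the path the bonds change in one stage.

What remains is the product end of the stretch. The points to look at are whether H2 has settled on O3, what distance now lies between H2 and its former carbon, and where C2 stands with respect to C4. At that end, 99% into the stretch of the path in which the bonds change, the electronic energy at B3LYP-D3(BJ)/def2-SVP in the gas phase stands at 40.7 kcal/mol below the complex of the two partners; O3-H2 is 0.98 Å long (bond order 0.83), C2-C4 is 1.74 Å long (0.83), C2-H2 is 2.01 Å long (0.03).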